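`CC[C:4]#[N+:7][O-:5].CS(=O)(=O)/[CH:8]=[CH:9]/C`

One group separates the two reactions: the substituent on C8. In the methylsulfonyl member that carbon bears a methylsulfonyl group, as in `CS(=O)(=O)/[CH:8]=[CH:9]/C`; in the nitro member it bears a nitro group, as in `C/[CH:9]=[CH:8]/[N+](=O)[O-]`. The other molecule is `CC[C:4]#[N+:7][O-:5]` in both, and the methyl group on C9 is common to both as well.

The methylsulfonyl reaction is drawn as `CC[C:4]#[N+:7][O-:5].CS(=O)(=O)/[CH:8]=[CH:9]/C>>CC[C:4]1=[N:7][O:5][C@@H:9](C)[C@@H:8]1S(C)(=O)=O`, the nitro reaction as `CC[C:4]#[N+:7][O-:5].C/[CH:9]=[CH:8]/[N+](=O)[O-]>>CC[C:4]1=[N:7][O:5][C@H:9](C)[C@H:8]1[N+](=O)[O-]`. Two bonds form in each, C4-C8 and O5-C9, and a five-membered ring closes through C4, N7, O5, C9 and C8. C8-C9 drops to a single bond, and C4-N7 drops from a triple to a double bond. The changed group sits directly on C8, an atom that gains a bond, and next to C9, which gains the other new bond.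

Three questions stand open. What does the swap do to the barrier? What happens at the transition state to the bond on the changed carbon and to the one on its neighbour? And where does each reaction end?

The barrier comes up for answer here. For the energies, unless the sentence names something else, read every energy as electronic energy at ωB97M-V/def2-TZVP on geometries from B3LYP-D3(BJ)/def2-SVP in the gas phase and every barrier as measured from the separated molecules. In the calculation, going from the nitro member to the methylsulfonyl member lowers the barrier in electronic energy above the separated molecules at ωB97M-V/def2-TZVP//B3LYP-D3(BJ)/def2-SVP in the gas phase by 1.1 kcal/mol, from 9.1 kcal/mol to 8.0 kcal/mol.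

Now the transition state of each member, where the reacting atoms form a ring of five atoms. The bond to ask about is C4-C8, on the carbon that carries the changed group. How long is it in each member, and how much of its change in bond order has it made? The next bond is O5-C9, one atom along from the group, and the same two questions apply to it. For these shares, by bond order is meant the Wiberg bond order in the IAO basis, at B3LYP-D3(BJ)/def2-SVP. Set side by side in the optimised structures, the two members are about the same in the C4-C8 distance, the O5-C9 distance, the share of its change in bond order that C4-C8 has made and the share of its change in bond order that O5-C9 has made, all at the transition state.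

Within each member, which of the two new bonds has come further? At the transition state of the methylsulfonyl member, O5-C9 and C4-C8 are about equally far along. Likewise, at the transition state of the nitro member, O5-C9 and C4-C8 are about equally far along. And where on the path does the saddle point stand? The transition state is early in both members.

The path ends at the closed ring, `CCC1=NO[C@@H](C)[C@@H]1S(C)(=O)=O` in one member and `CCC1=NO[C@H](C)[C@H]1[N+](=O)[O-]` in the other. How do the two reaction energies compare? The reaction energy in electronic energy between the separate, relaxed molecules of the two sides at ωB97M-V/def2-TZVP//B3LYP-D3(BJ)/def2-SVP in the gas phase for the nitro member, -47.7 kcal/mol, is higher than that for the methylsulfonyl member, -51.5 kcal/mol.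

A second pair of barriers remains to be set beside the first. The barrier in electronic energy above the separated molecules at B3LYP-D3(BJ)/def2-SVP in the gas phase for the methylsulfonyl member, 0.8 kcal/mol, is lower than that for the nitro member, 4.8 kcal/mol.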